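Every bond stays put in this step, and the start and the end are the same drawing: `c1ccc2[c:2]([n:8]([c:4]([CH:9](C)[CH3:5])[n:3]c2=O)-[c:10]2[cH:1]ccc[c:6]2[Cl:11])[cH:13]1`. The moving part is N8-C10, the link from the ring nitrogen of the fused ring system to the chlorinated benzene ring. The step is the passage of two linked aromatic rings through one plane. Next to the axis, C4 bears a branched alkyl carbon, C2 belongs to a fused ring, C6 bears a chlorine and C1 bears a hydrogen. Both energies and geometries were taken from OrbMol v2 (a neural network potential). Going through the plane brings C4 past C1 and C2 past C6.

The forecaster looked at N8 and found it hemmed in on both flanks, by the isopropyl group on C4 and by the hydrogen on C13, which projected into the same space. With that crowding and little conjugation to gain across the bond, the forecaster took the start to sit nearly perpendicular, tilted a little by the unequal neighbours. The flat form chosen was the sensible pairing, with small H1 going past the isopropyl group and the chlorine going past the hydrogen on C13. Both encounters still looked severe, though the methine hydrogen of the isopropyl group could turn inward to ease its contact. Relief was expected from splaying the angles at N8 and C10, bending the aryl ring and puckering the heterocycle slightly. The opposite pairing, chlorine past isopropyl, seemed considerably costlier, which made this path the low one. The forecaster settled on a substantial barrier, though below that of a ring with two large ortho groups.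

The potential was trained to match ωB97M-V in def2-TZVPD. Start with the shape of the path. The twist of one ring against the other is about 85° in the starting form, 16° at the top of the barrier and about 85° in the final form. The guess of 86° for the twist at the start was about 1° too wide. Now watch the two contacts as the rings go by. Where C4 passes C1, the nearest approach is H5···H1 at 1.94 Å. At the top of the barrier, where C2 meets C6, C13···Cl11 is down to 3.00 Å. At the top of the barrier the angle C2-N8-C10 comes to 124°; it is 117° in the starting form and 117° in the final form. N8-C10 passes from 1.43 Å in the starting form to 1.42 Å at the top of the barrier and to 1.43 Å in the final form. The group joined through C9-C4 turns as well. At the top of the barrier the dihedral angle C5-C9-C4-N3 comes to -60°.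

Now the cost. Barriers start from the first minimum, in gas-phase electronic energy, unless noted. This step carries a 26.5 kcal/mol barrier in electronic energy and a barrier of 26.3 kcal/mol in free energy at 298 K, low modes treated after Grimme. The path was followed from a single starting conformer. The guess of 23.0 kcal/mol for the barrier in electronic energy turned out 3.5 kcal/mol too low. The end minus the start comes to 0.0 kcal/mol in electronic energy, and the two count as level. The free energy of the step at 298 K comes to 0.0 kcal/mol. A second flat form, C4 beside C6, was left out.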